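`Cc1on[c:5](C)[c:6]1[C:2](=[O:1])[NH:4][c:7]1c(N2CCC(Cc3ccccc3)CC2)c(=O)c1=O`

The rings first: an isoxazole with a methyl group on each carbon beside C6, a cyclobutenedione, a piperidine and a phenyl. The isoxazole reaches the carbonyl carbon C2 through C6, C2 goes on to N4, and N4 sits on C7 of the cyclobutenedione. The ring carbon next to C7 holds the piperidine nitrogen, and a benzyl group hangs from the far end of the piperidine. Here is the whole thing: `Cc1on[c:5](C)[c:6]1[C:2](=[O:1])[NH:4][c:7]1c(N2CCC(Cc3ccccc3)CC2)c(=O)c1=O`

Behind both energies and geometries stands OrbMol v2 (a neural network potential). The part that moves is C2-N4, with O1 on the carbon, H4 and C7 on the nitrogen. The motion is a rotation around the bond from carbon to nitrogen in an amide. Around this axis, the isoxazole brings its methyl groups in on both sides of C6, while C7 carries the piperidine nitrogen on one neighbouring carbon and a ring carbonyl on the other.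

Which groups trade sides? Does the nitrogen keep its shape at the top? Do the bonds at either end of the axis stay put or join in? And what does the trip cost?

C7 and H4 trade places: C7 is on the side of O1 before the turn, H4 after the turn. At the transition state C7 and H4 straddle the carbonyl plane and lean toward O1. The dihedral angle O1-C2-N4-H4 is about -160° before the turn, 79° at the transition state and about 5° after the turn. The torsion angle O1-C2-N4-C7 passes from about -10° through -58° at the transition state to about -150°. C2-N4 moves from 1.38 Å before the turn to 1.46 Å in the transition state and to 1.39 Å after the turn. C2-C6 moves from 1.47 Å before the turn to 1.45 Å in the transition state and to 1.47 Å after the turn. The sum of the three bond angles at N4 moves from 355° through about 345° at the saddle point to 354°.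

A turn about C6-C2 comes with the motion. The twist about C6-C2 (zero when flat) reads about 10° in the transition structure, against about 5° before the turn and about 45° after the turn. N4-C7 turns as well on the way.

OrbMol v2 was trained to match ωB97M-V in def2-TZVPD. Now the bill. Gas-phase electronic energy is meant, counted from the first minimum, unless noted. The turn costs a barrier of 14.6 kcal/mol in electronic energy. The path was followed from a single initial conformer. Counted from the start, the final form is 3.6 kcal/mol higher in electronic energy. The final form faces a barrier of 11.0 kcal/mol in electronic energy for the way back. Thermal corrections give a free energy barrier of 13.4 kcal/mol at 298 K and one atmosphere (low modes after Grimme). In free energy at 298 K the end lies at 3.1 kcal/mol against the start. Only one of the two ways over the top was calculated.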